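`C[C:5]#[N+:1][O-:9].c1coc([C:4]#[N:2])n1`

One group differs between the two reactions: the methyl on C5 of `C[C:5]#[N+:1][O-:9]` is a hydrogen on C5 of `C#[N+][O-]`. Everything else stays put, including the partner `N#Cc1ncco1`. The methyl member, with its reacting atoms labelled, is drawn as `C[C:5]#[N+:1][O-:9].c1coc([C:4]#[N:2])n1>>C[c:5]1[n:1][o:9][c:4](-c2ncco2)[n:2]1`. As drawn, C5 is triple-bonded to N1, N1 carries the positive charge and O9 the negative one, and in the partner C4 is triple-bonded to N2 and sits on the oxazole ring. Two bonds form, C5-N2 and O9-C4, and they close a new five-membered ring. The group that varies sits directly on C5, an atom that gains a bond.

Three things are worth asking at the bench. How high is the barrier with each group on C5? What happens at C5-N2, the new bond on the carbon that carries the group? And what happens at O9-C4, the new bond that starts from the oxygen?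

Start with the energies. Unless something else is named, an energy here is an electronic energy at ωB97M-V/def2-TZVP on geometries from B3LYP-D3(BJ)/def2-SVP in the gas phase, and a barrier is counted from the separated molecules. In the calculation, going from the hydrogen member to the methyl member lowers the barrier in electronic energy above the separated molecules at ωB97M-V/def2-TZVP//B3LYP-D3(BJ)/def2-SVP in the gas phase by 3.3 kcal/mol, from 15.9 kcal/mol to 12.6 kcal/mol.

Now the transition states, starting at the carbon that carries the group. C5-N2 at the transition state of the hydrogen member, 1.99 Å, is shorter than that bond at the transition state of the methyl member, 2.06 Å. Then the oxygen end, where O9 reaches for C4: O9-C4 at the transition state of the hydrogen member, 2.30 Å, is longer than that bond at the transition state of the methyl member, 2.19 Å.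

For the bonding itself, the bond orders are of Wiberg's kind, in the IAO basis, at B3LYP-D3(BJ)/def2-SVP. How far have the two new bonds come? The mean share of their change in bond order that the two forming bonds have made at the transition state of the hydrogen member, 22%, and that at the transition state of the methyl member, 23%, are about the same, and the transition state is early in both members. How evenly do C5-N2 and O9-C4 move? The synchronicity at the transition state of the hydrogen member, 0.76, is smaller than that at the transition state of the methyl member, 0.90. Looking at the methyl reaction alone, C5-N2 and O9-C4 are about equally far along at the transition state of the methyl member.

Where does the step end, once the new ring is closed? The reaction energy in electronic energy between the separate, relaxed molecules of the two sides at ωB97M-V/def2-TZVP//B3LYP-D3(BJ)/def2-SVP in the gas phase for the hydrogen member, -61.1 kcal/mol, and that for the methyl member, -62.1 kcal/mol, are about the same. A second pair of barrier figures sits beside the first: the barrier in electronic energy above the separated molecules at B3LYP-D3(BJ)/def2-SVP in the gas phase for the methyl member, 10.1 kcal/mol, is lower than that for the hydrogen member, 12.6 kcal/mol.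

Does the O9-C4 distance at the transition state go along with the barrier in this pair?

In this pair the lower barrier in electronic energy above the separated molecules at ωB97M-V/def2-TZVP//B3LYP-D3(BJ)/def2-SVP in the gas phase goes with the shorter O9-C4 distance at the transition state.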